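We start with what the forecaster had on the board: the two structures, the bonds that change, the level, the medium and the question. It had no number from the calculation, so everything it wrote came from looking at the drawing. Let us put that drawing up again: `C[Si](C)(C)[c:1]1c(=O)o[cH:4][cH:9][cH:2]1.Br[C:8]#[CH:7]>>C[Si](C)(C)[C@@:1]12C(=O)O[C@@H:4]([CH:9]=[CH:2]1)[C:8](Br)=[CH:7]2`. The step drawn here, read from left to right, is a Diels-Alder reaction of a 2-pyrone with an alkyne. Partner A is `C[Si](C)(C)[c:1]1[cH:2][cH:9][cH:4]oc1=O`, which bears C1, C2, C4 and C9, and partner B is `[CH:7]#[C:8]Br`, which bears C7 and C8.

Let us read the labels slowly. C1 carries the trimethylsilyl group and is bonded to the lactone carbonyl carbon. C4 is the ring carbon bonded to the ring oxygen. C8 carries the bromine and C7 carries a hydrogen. Two bonds form, C1-C7 and C4-C8, so C7 and C8 bridge C1 and C4.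

What did the forecaster make of this? The forecaster reasoned that the pyrone would be a reluctant diene because the stabilisation of its ring had to be given up. It argued that the alkyne would be a weak dienophile since the bromine would activate it only mildly. The forecaster assumed that the silyl group on C1 would raise the barrier somewhat. The forecaster concluded that all three effects would push the barrier up.

The forecaster thought that C4-C8 would be the shorter of the two forming bonds at the transition state. It mistook C4 for the more nucleophilic end, which in this pyrone is C1, and reasoned that the bromine would polarise C8. It expected the silyl group on C1 to hold C1-C7 back and leave it the longer. The forecaster concluded that a step of moderate exothermicity with that barrier would have a central transition state.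

Now we turn to the calculation and take these items one at a time. In the computed path, the path has a single stage, and the saddle point carries a single imaginary frequency of 488i cm-1.

How far apart are the reacting carbons at that saddle point? The optimised structure has C1-C7 measuring 2.35 Å at the transition state. The forecast of 2.32 Å for C1-C7 is 0.03 Å shorter than the calculated value and counts as a hit. Turning to the other new bond, we find C4-C8 measuring 2.18 Å. The forecast of 2.14 Å for C4-C8 is 0.04 Å shorter than the calculated value and counts as a hit. For scale, the path ends with C1-C7 measuring 1.54 Å at the product end of the path and C4-C8 measuring 1.52 Å.

How high is the climb to this structure? Unless something else is named, an energy here is an enthalpy at PBE0-D3(BJ)/def2-TZVP on geometries from B3LYP-D3(BJ)/def2-SVP in the gas phase, and a barrier is counted from the separated molecules. With that settled, the barrier in enthalpy above the separated molecules in the gas phase, always with the saddle point and the minima on both sides as optimised at B3LYP-D3(BJ)/def2-SVP, comes to 18.4 kcal/mol at B3LYP-D3(BJ)/def2-SVP, 17.2 kcal/mol at B3LYP-D3(BJ)/6-31G(d), 23.2 kcal/mol at ωB97M-V/def2-TZVP, 26.2 kcal/mol at ωB97X-D/def2-TZVP and 18.9 kcal/mol at PBE0-D3(BJ)/def2-TZVP. The blind forecast of 27.0 kcal/mol for the barrier in enthalpy above the separated molecules at PBE0-D3(BJ)/def2-TZVP//B3LYP-D3(BJ)/def2-SVP in the gas phase lies 8.1 kcal/mol over the calculated value.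

What goes into that climb? Partner A needs 17.9 kcal/mol of electronic energy to distort partner A into its transition-state shape at B3LYP-D3(BJ)/def2-SVP in the gas phase. Partner B needs 15.6 kcal/mol of electronic energy to distort partner B into its transition-state shape at B3LYP-D3(BJ)/def2-SVP in the gas phase. Against these two stands an electronic interaction energy of -15.1 kcal/mol between the two distorted partners at the transition state at B3LYP-D3(BJ)/def2-SVP in the gas phase. The whole step carries a -42.4 kcal/mol reaction energy in enthalpy between the separate, relaxed molecules of the two sides at PBE0-D3(BJ)/def2-TZVP//B3LYP-D3(BJ)/def2-SVP in the gas phase.

We can also ask what a continuum medium does. Going from the gas phase to the SMD (solvation model based on density) continuum model of toluene at B3LYP-D3(BJ)/def2-SVP, in electronic energy, moves the barrier, counted from the separated molecules, by 0.2 kcal/mol, which counts as about the same. Going from the gas phase to the SMD (solvation model based on density) continuum model of acetonitrile at B3LYP-D3(BJ)/def2-SVP, in electronic energy, moves the barrier, counted from the separated molecules, by 0.3 kcal/mol, which counts as about the same.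

That leaves the question of where the saddle point sits on the path, and for it we need a yardstick: by bond order is meant the Wiberg bond order in the IAO basis, by charge the IAO charge, at B3LYP-D3(BJ)/def2-SVP. For the forming bonds we find C1-C7 with a bond order of 0.28 at the transition state and C4-C8 with a bond order of 0.35. The ring of partner A holds C2-C9 with a bond order of 1.45, C1-C2 with a bond order of 1.40 and C9-C4 with a bond order of 1.37. In partner B we find C7-C8 with a bond order of 2.45. On charge, partner A has given up 0.07 e of charge at the transition state, and partner B has taken up 0.07 e of charge at the transition state.

Now we set those bond orders against the ends of the path. C1-C7 has made 29% of its change in bond order at the transition state, and C4-C8 has made 35% of its change in bond order. The two forming bonds have made 32% of their change in bond order on average. One further figure is a synchronicity of 0.91 at the transition state. We look at the imaginary mode once more: of the stretching of the two forming bonds in the imaginary mode, C1-C7 makes up 30%, and of the stretching of the two forming bonds in the imaginary mode, C4-C8 makes up 70%.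

The blind forecast that the transition state would be central does not hold: the saddle point is early.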